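A: Seeing `[c:1]1(ccc([c:2]([cH:5]1)Cl)F)NC1=CC(c2c(C1=O)c(c(C(O)=O)cn2CC)=O)=O.[CH3:3]>>[C@H:5]1([CH3:3])[C:1](NC2=CC(=O)c3n(cc(C(=O)O)c(=O)c3C2=O)CC)C=CC(=[C:2]1Cl)F`, the forecaster thought that C5 would become a tetrahedral carbon and that the ring would become a cyclohexadienyl radical.

B: The drawing shows an attack of a small carbon radical on a ring carbon of a six-membered aromatic ring. What surrounds C5 in the drawing?

A: C5 carries a hydrogen and stands between C1, which bears the nitrogen, and C2, which bears the chlorine. C5-C3 forms, and C1-C5 and C2-C5 each drop to a single bond.

B: What did the forecaster make of the barrier?

A: It reasoned that a strong new carbon-carbon bond would offset the aromatic stabilization given up by the ring.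

B: And the substituents?

A: The forecaster argued that they should lower the barrier slightly. It thought the nitrogen lone pair could stabilize spin density at C1. It judged that donation weakened by the vinylogous amide. Chlorine at C2 should also offer some stabilization. The forecaster assumed the halogens would make the ring slightly more electron-poor, and that this would suit the mildly nucleophilic methyl radical.

B: Would the neighbours of C5 exact a price?

A: The forecaster judged that penalty minor for a radical as small as methyl.

B: So where should the barrier lie?

A: The forecaster concluded that it should lie somewhat below that of plain benzene. It expected an early transition state with a long forming bond.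

B: Now the calculation. What stands behind its numbers?

A: Structures and energies are those of the neural network potential OrbMol v2. Throughout, the measure is gas-phase electronic energy, from the separate molecules.

B: How high is the climb?

A: Addition of the methyl radical at C5 faces a barrier of 6.7 kcal/mol. The blind guess of 6.5 kcal/mol for the barrier came out 0.2 kcal/mol too low. The path was followed from one initial conformer.

B: And the energy of the whole step?

A: The step has a reaction energy that comes to -19.5 kcal/mol between the separated, relaxed molecules of both sides.

B: What do the ring bonds at C5 look like?

A: The substrate shows C1-C5 of length 1.39 Å at the path's start and C2-C5 measuring 1.38 Å in the path's first minimum. The calculated saddle point has C1-C5 measuring 1.42 Å at the saddle point and C2-C5 measuring 1.41 Å in the transition structure. The third picture has C1-C5 of length 1.51 Å at the path's product end and C2-C5 measuring 1.50 Å at the path's product end.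

B: And the new bond?

A: The new bond shows C5-C3 at 1.54 Å at the path's product end and C5-C3 measuring 2.19 Å in the transition structure. The guess of 2.30 Å for C5-C3 lay 0.11 Å too long. The potential approximates ωB97M-V with def2-TZVPD. The energy of the separated reactants was raised by four tenths of a kcal/mol, to agree with DFT on steps of this kind.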